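What sits on the reacting atoms? Here the furan `CO[c:8]1o[cH:5][cH:6][cH:7]1` meets the aldehyde `c1coc(C[CH:1]=[O:9])c1`. A methoxy group stands directly on C8, one of the atoms that must take on a new bond, and C7 and the ring oxygen are its neighbours in the ring. In the other member the furan `CC[c:8]1o[cH:5][cH:6][cH:7]1` carries an ethyl group on that same C8. Nothing else differs. What has to happen is drawn in `CO[c:8]1o[cH:5][cH:6][cH:7]1.c1coc(C[CH:1]=[O:9])c1>>CO[C@@:8]12O[C@@H:5]([CH:6]=[CH:7]1)[C@@H:1](Cc1ccco1)[O:9]2`. Two bonds form: C5-C1 joins ring carbon C5 to the carbonyl carbon C1, and C8-O9 joins the substituted ring carbon C8 to the carbonyl oxygen O9. C6-C7 rises to a double bond, and C1-O9 drops to a single bond.

What could one say from these drawings alone? The forecaster reasoned that an ethyl group on C8 would be a weak donor and would help the positive charge developing there only a little. It expected a methoxy group on the same carbon to make C5 markedly more nucleophilic toward C1 and to stabilise the emerging positive charge at C8. The forecaster thought that conjugation of the methoxy group with the starting furan would be partly spent as C8 turned tetrahedral. The forecaster concluded that the methoxy member should have the lower barrier and estimated the gap by which it should lie below the ethyl member.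

Unless something else is named, an energy here is an electronic energy at ωB97M-V/def2-TZVP on geometries from B3LYP-D3(BJ)/def2-SVP in the gas phase and a barrier is counted from the separated molecules. The blind forecast that the methoxy member would have the lower barrier holds: the barrier in electronic energy above the separated molecules at ωB97M-V/def2-TZVP//B3LYP-D3(BJ)/def2-SVP in the gas phase for the ethyl member, 18.8 kcal/mol, is higher than that for the methoxy member, 12.0 kcal/mol. On the size of the gap, the blind forecast of 3.0 kcal/mol for the gap by which the methoxy member would lie below the other, both barriers taken in electronic energy above the separated molecules at ωB97M-V/def2-TZVP//B3LYP-D3(BJ)/def2-SVP in the gas phase, came out 3.8 kcal/mol too small. What, then, is the gap itself? The barrier in electronic energy above the separated molecules at ωB97M-V/def2-TZVP//B3LYP-D3(BJ)/def2-SVP in the gas phase of the methoxy member lies 6.8 kcal/mol below that of the ethyl member. And at the level that supplied the geometries? The barrier in electronic energy above the separated molecules at B3LYP-D3(BJ)/def2-SVP in the gas phase for the methoxy member, 9.9 kcal/mol, is lower than that for the ethyl member, 17.7 kcal/mol.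

A barrier alone tells nothing about the structure at the saddle point, and that needs checking bond by bond. The group stands on C8, the atom where C8-O9 forms. That bond is the one to question next, and bond orders are Wiberg bond orders in the IAO basis, at B3LYP-D3(BJ)/def2-SVP. How far has it come in each member? The share of its change in bond order that C8-O9 has made at the transition state of the methoxy member, 28%, is smaller than that at the transition state of the ethyl member, 38%. What of the other new bond, C5-C1? At the transition state of the methoxy member, C5-C1 is further along than C8-O9, and at the transition state of the ethyl member, C5-C1 is further along than C8-O9. Is that ordering all that can be asked of it? The two members are about the same in the mean share of their change in bond order that the two forming bonds have made and the share of its change in bond order that C5-C1 has made, all at the transition state. How evenly do the two new bonds form? The synchronicity at the transition state of the methoxy member, 0.59, is smaller than that at the transition state of the ethyl member, 0.74. Where on the path does the saddle point stand? The transition state is central in both members. And where does the step end? The reaction energy in electronic energy between the separate, relaxed molecules of the two sides at ωB97M-V/def2-TZVP//B3LYP-D3(BJ)/def2-SVP in the gas phase for the ethyl member, -3.2 kcal/mol, is higher than that for the methoxy member, -8.5 kcal/mol.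

Does the barrier go along with the progress of C8-O9 in this pair?

In this pair the lower barrier in electronic energy above the separated molecules at ωB97M-V/def2-TZVP//B3LYP-D3(BJ)/def2-SVP in the gas phase goes with the smaller share of its change in bond order that C8-O9 has made at the transition state.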